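I start with what is drawn. The diene is `[CH2:8]=[C:3](C)/[CH:4]=[CH:5]/Cl`, the other partner is `[CH2:6]=[CH:9]C(=O)OC`. C5 carries the chlorine. C3 carries the methyl group. C8 is a plain methylene end. On the acrylate, C9 carries the ester group and C6 is the free methylene end.

Now the bonds. C8-C6 forms and C5-C9 forms. C3-C4 rises to a double bond. C8-C3, C4-C5 and C6-C9 each drop to a single bond. The reacting atoms form a ring of six at the transition state, endo, with the diene s-cis. The product is `COC(=O)[C@H]1CCC(C)=C[C@H]1Cl`.

How high should the climb be? The forecaster reasoned that the methyl group enriches the diene and that the ester group makes the acrylate a good partner for it. It reasoned that the chlorine also pulls electrons away, so the pairing should be only moderately activated. The forecaster expected an extra cost where the chlorine-bearing carbon and the ester-bearing carbon meet. For the reaction energy, the forecaster reasoned that two pi bonds become two sigma bonds, which should release a lot. It thought that substitution on both partners and the lost conjugation of chlorine with the diene would trim the gain.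

I need a convention before any energy: what follows is electronic energy at ωB97M-V/def2-TZVP on geometries from B3LYP-D3(BJ)/def2-SVP in the gas phase wherever nothing else is named, with each barrier counted from the separated molecules. For this saddle point I get a 16.1 kcal/mol barrier in electronic energy above the separated molecules at ωB97M-V/def2-TZVP//B3LYP-D3(BJ)/def2-SVP in the gas phase. On the climb, the blind forecast of 18.5 kcal/mol for the barrier in electronic energy above the separated molecules at ωB97M-V/def2-TZVP//B3LYP-D3(BJ)/def2-SVP in the gas phase was 2.4 kcal/mol too high. The step ends with a reaction energy in electronic energy between the separate, relaxed molecules of the two sides at ωB97M-V/def2-TZVP//B3LYP-D3(BJ)/def2-SVP in the gas phase that comes to -48.9 kcal/mol. The blind forecast of -37.5 kcal/mol for the reaction energy in electronic energy between the separate, relaxed molecules of the two sides at ωB97M-V/def2-TZVP//B3LYP-D3(BJ)/def2-SVP in the gas phase was 11.4 kcal/mol too high.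

One saddle point, several correct barriers. I walk through the kinds of energy. With vibrations at rest counted, going from electronic energy to electronic energy with zero-point energy at B3LYP-D3(BJ)/def2-SVP in the gas phase raises the barrier, counted from the separated molecules, by 1.5 kcal/mol. Next, going from electronic energy to enthalpy at B3LYP-D3(BJ)/def2-SVP in the gas phase moves the barrier, counted from the separated molecules, by 0.8 kcal/mol, which counts as about the same. The free energy of activation is the free energy of the saddle point minus that of the starting molecules, with thermal and entropy terms included. In the harmonic treatment I find a 30.9 kcal/mol barrier in free energy (harmonic, 1 atm) above the separated molecules at ωB97M-V/def2-TZVP//B3LYP-D3(BJ)/def2-SVP in the gas phase. Treating the low modes differently leaves a 31.6 kcal/mol barrier in free energy (low modes after Grimme, 1 atm) above the separated molecules at ωB97M-V/def2-TZVP//B3LYP-D3(BJ)/def2-SVP in the gas phase. Changing the standard state of that last one yields a 29.7 kcal/mol barrier in free energy (low modes after Grimme, 1 M) above the separated molecules at ωB97M-V/def2-TZVP//B3LYP-D3(BJ)/def2-SVP in the gas phase.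

Now the level of theory, geometry fixed. Side by side, keeping the structures of the saddle point and of the minima on both sides as B3LYP-D3(BJ)/def2-SVP gave them, the barrier in electronic energy above the separated molecules in the gas phase is 7.8 kcal/mol at B3LYP-D3(BJ)/def2-SVP, 13.2 kcal/mol at M06-2X/6-311+G(d,p), 12.7 kcal/mol at ωB97X-D/def2-SVP and 16.1 kcal/mol at ωB97M-V/def2-TZVP. Against the geometry's own level, in electronic energy in the gas phase, the change from B3LYP-D3(BJ)/def2-SVP to M06-2X/6-311+G(d,p)//B3LYP-D3(BJ)/def2-SVP raises the barrier, counted from the separated molecules, by 5.3 kcal/mol. Likewise, in electronic energy in the gas phase, the change from B3LYP-D3(BJ)/def2-SVP to ωB97X-D/def2-SVP//B3LYP-D3(BJ)/def2-SVP raises the barrier, counted from the separated molecules, by 4.9 kcal/mol.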